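The bonds that have to be made and broken can be read from the reaction as drawn, `CC(=O)OC[C:1](/[CH:5]=[N:2]/C)=[N+:6]=[N-:9]>>CC(=O)OC[c:1]1[cH:5][n:2](C)[n:9][n:6]1`. As drawn, from left to right, this step is a ring closure of an alpha-diazoimine to a 1,2,3-triazole. The reactant is an open-chain molecule in which the imine carbon C5 is bonded to the diazo carbon C1. The imine nitrogen N2 carries a methyl group, C5 carries one hydrogen, and C1 carries an acetoxymethyl group. The diazo group runs from C1 through N6 to the terminal N9, with a formal positive charge on N6 and a formal negative charge on N9. The product is an isomer of the reactant: a five-membered ring made up of C1, C5, N2, N9 and N6 in that order, with the acetoxymethyl group on C1 and the methyl group on N2. One bond is new on the product side: N2-N9, which joins the imine nitrogen to the terminal nitrogen of the diazo group and closes the ring. No bond is broken outright. With the ring written in single and double bonds, N2-C5 and C1-N6 drop to single bonds and C5-C1 rises to a double bond. The formal charges on N6 and N9 are absent on the product side. Each reaction energy is the difference between the reactant and the product, each at its lowest located minimum: what the product side has, less what the reactant side has; the class is one in which one molecule becomes another; the geometries, the harmonic frequencies and the energies all come from one level, B3LYP-D3(BJ)/def2-SVP in the gas phase; each species counts as an ideal gas at 1 atm, 298.15 K. This step's reaction energy: -22.9 kcal/mol in electronic energy, -20.6 kcal/mol in free energy; the correction is +2.3 kcal/mol. The entropy term alone comes to +0.9 kcal/mol: as many molecules leave as entered, and what changes is mostly vibration; beside the entropy term stands +1.4 kcal/mol of zero-point energy and thermal enthalpy. Class aside, over 14,077 computed steps in which one molecule becomes another, none larger than 26 non-hydrogen atoms, the median correction is 0.0 kcal/mol, four in five from -1.7 kcal/mol to +2.8 kcal/mol; for any such step of a class not counted here the electronic reaction energy stands as the estimate; margin 2.8 kcal/mol. Set apart as this class, 92 counted steps show a median correction of +3.1 kcal/mol, with +2.3 kcal/mol to +3.7 kcal/mol for four in five; this step's own correction lies at the lower end of that range. With the class known, add 3.1 kcal/mol to a further step's electronic reaction energy to get the one in free energy, with a margin of 0.8 kcal/mol, that range's farthest reach from its median; both margins are on the correction between the two kinds of energy, neither on the level's own error. Here the rule by the count of molecules leaves -22.9 kcal/mol as it stands, and the calculation gives -20.6 kcal/mol: a gap of 2.3 kcal/mol, inside that rule's margin of 2.8 kcal/mol. Worked with the class's median, -22.9 kcal/mol plus 3.1 kcal/mol comes to -19.8 kcal/mol, 0.8 kcal/mol from the computed -20.6 kcal/mol, inside the class's margin of 0.8 kcal/mol; here the class's rule comes nearer.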